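`C#[CH:6].C[N:1](O)[C:5](N)=O`

The ring of four reacting atoms at the saddle point, N1, C5, H6 and C6, holds every bond that changes in `C#[CH:6].C[N:1](O)[C:5](N)=O>>C#[C:6][N:1](C)O.N[CH:5]=O`. The structures show what each atom of that ring has to do. On the left stand `C#[CH:6]` and `C[N:1](O)[C:5](N)=O`. In the second of these, N1 carries a methyl group, a hydroxyl group and the carbonyl carbon C5, and C5 also carries an amino group. On the right stand `C#[C:6][N:1](C)O`, in which N1 is bonded to the alkyne carbon C6, and `N[CH:5]=O`, in which the former H6 is bonded to C5.

Two bonds form, C5-H6 and N1-C6, and two break, C6-H6 and N1-C5. The methyl and hydroxyl groups stay on N1, the oxygen and the amino group stay on C5, and the triple bond stays in the two-carbon unit. H6 passes from C6 to C5 while N1 passes from C5 to C6, so the two molecules exchange partners.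

The drawing puts no number on this exchange. How high does the saddle point stand above the separated molecules? What energy lies between the two sides of the equation? And how far does each of these numbers differ from one level of theory to another?

The saddle point and the minima on both sides were optimised at B3LYP-D3(BJ)/def2-SVP in gas phase, and every other level below is a single point on those geometries. Energies are given in electronic energy at B3LYP-D3(BJ)/def2-SVP in the gas phase, unless something else is named, and a barrier is counted from the separated molecules. The optimised structures give a barrier in electronic energy above the separated molecules at B3LYP-D3(BJ)/def2-SVP in the gas phase that comes to 69.5 kcal/mol. Between the two sides of the equation the calculation finds a reaction energy in electronic energy between the separate, relaxed molecules of the two sides at B3LYP-D3(BJ)/def2-SVP in the gas phase that comes to 15.7 kcal/mol.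

Take first the level that keeps the basis set of the optimisation. What does it give for the same saddle point? On those geometries the calculation yields a barrier in electronic energy above the separated molecules at B3LYP/def2-SVP//B3LYP-D3(BJ)/def2-SVP in the gas phase that comes to 74.8 kcal/mol. For the two sides it yields a reaction energy in electronic energy between the separate, relaxed molecules of the two sides at B3LYP/def2-SVP//B3LYP-D3(BJ)/def2-SVP in the gas phase that comes to 14.8 kcal/mol. In electronic energy in the gas phase, the change from B3LYP-D3(BJ)/def2-SVP to B3LYP/def2-SVP//B3LYP-D3(BJ)/def2-SVP raises the barrier, counted from the separated molecules, by 5.3 kcal/mol.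

Next stands a level with another functional and another basis set. The saddle point now carries a barrier in electronic energy above the separated molecules at M06-2X/def2-TZVP//B3LYP-D3(BJ)/def2-SVP in the gas phase that comes to 80.9 kcal/mol. The two sides of the equation are separated by a reaction energy in electronic energy between the separate, relaxed molecules of the two sides at M06-2X/def2-TZVP//B3LYP-D3(BJ)/def2-SVP in the gas phase that comes to 17.0 kcal/mol. In electronic energy in the gas phase, the change from B3LYP-D3(BJ)/def2-SVP to M06-2X/def2-TZVP//B3LYP-D3(BJ)/def2-SVP raises the barrier, counted from the separated molecules, by 11.4 kcal/mol.

The remaining level shares its basis set with the one before it and brings a functional of its own. On the same geometries the step has a barrier in electronic energy above the separated molecules at ωB97M-V/def2-TZVP//B3LYP-D3(BJ)/def2-SVP in the gas phase that comes to 80.8 kcal/mol. Its two sides are separated by a reaction energy in electronic energy between the separate, relaxed molecules of the two sides at ωB97M-V/def2-TZVP//B3LYP-D3(BJ)/def2-SVP in the gas phase that comes to 17.3 kcal/mol. In electronic energy in the gas phase, the change from B3LYP-D3(BJ)/def2-SVP to ωB97M-V/def2-TZVP//B3LYP-D3(BJ)/def2-SVP raises the barrier, counted from the separated molecules, by 11.2 kcal/mol.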